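`N[C:5](O)=[O:9].C/[CH:3]=[CH:4]\N`

Student: What does it do to the barrier of this four-membered ring closure if the hydrogen on the carbonyl carbon is swapped for an amino group?

Let us read the drawings. The one reactant is the same in both cases, `C/[CH:3]=[CH:4]\N`: a double bond C4-C3 with a methyl group on C3 and an amino group on C4. The other reactant carries the carbonyl group C5-O9, and C5 also bears a hydroxyl group. The remaining place on C5 is what varies. In the amino member it holds an amino group, `N[C:5](O)=[O:9]`; in the hydrogen member it holds a hydrogen atom, `O[CH:5]=[O:9]`. Two bonds form: C3-C5 is a new bond, and C4-O9 is a new bond as well. In the drawn product C4-C3 drops to a single bond, and C5-O9 drops to a single bond. The product of the amino member is `C[C@@H]1[C@H](N)O[C@]1(N)O`, that of the hydrogen member `C[C@@H]1[C@H](N)O[C@@H]1O`, each a ring of four atoms. The varied group therefore sits directly on an atom that gains a bond.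

What would one expect from the structures alone? The forecaster reasoned that the height of the barrier should depend on how readily C5 accepts attack by C3. It argued that an amino group on the carbonyl carbon would feed its lone pair into the carbonyl group and would make that carbon a poorer target. The forecaster thought that this conjugation would have to be given up as C5 becomes tetrahedral. It also reasoned that C5 would carry four non-hydrogen neighbours in the amino member, next to the methyl group on C3, and that this should add to the cost. The forecaster concluded that the hydrogen member would have the lower barrier, and it expected a clear gap between the two.

A word on conventions: barriers are counted from the separate reactants, each as the data set optimised it on its own; unless something else is named they are given in electronic energy, in the gas phase, at B3LYP-D3/TZVP. The energies are the RGD1 data set's own, at B3LYP-D3/TZVP; the set assigned each saddle point to its reaction with a trained classifier and reports no path followed from any of them at a DFT level; bond orders and charges are ours, at B3LYP-D3(BJ)/def2-SVP on the data set's geometries. On which member comes out below the other: the blind forecast that the hydrogen member would have the lower barrier holds: the barrier in electronic energy at B3LYP-D3/TZVP in the gas phase (above the separate reactants, each as the data set optimised it on its own) for the amino member, 34.5 kcal/mol, is higher than that for the hydrogen member, 31.0 kcal/mol. As for the size of the difference, the blind forecast of 6.0 kcal/mol for the gap by which the hydrogen member would lie below the other, both barriers taken in electronic energy at B3LYP-D3/TZVP in the gas phase (above the separate reactants, each as the data set optimised it on its own), came out 2.5 kcal/mol too large. Put from one member to the other, the barrier in electronic energy at B3LYP-D3/TZVP in the gas phase (above the separate reactants, each as the data set optimised it on its own) of the amino member lies 3.5 kcal/mol above that of the hydrogen member.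

Now the two saddle points, where the reacting atoms form a ring of four atoms. For what follows, by bond order is meant the Wiberg bond order in the IAO basis, by charge the IAO charge, at B3LYP-D3(BJ)/def2-SVP on the data set's geometries. The group was changed on C5. The bond to ask about next is C3-C5, set against its partner C4-O9. In the calculation, at the transition state of the amino member, C4-O9 is less advanced than C3-C5, and C3-C5 is further along than C4-O9 at the transition state of the hydrogen member. On the position between the two sides, the transition state is central in both members. Several quantities can be dealt with at once: the two members are about the same in the C3-C5 distance, the charge on C3, the charge on C4 and the charge on O9, all at the transition state. The atom that bears the varied group is another matter: the charge on C5 at the transition state of the hydrogen member, 0.35 e, is more negative than that at the transition state of the amino member, 0.53 e. On the product side, the reaction energy in electronic energy at B3LYP-D3/TZVP in the gas phase (between the molecules of the two sides, each as the data set optimised it on its own) for the hydrogen member, 3.4 kcal/mol, is lower than that for the amino member, 11.3 kcal/mol. That leaves the carbon-oxygen contact, for which the optimised structures say that C4-O9 at the transition state of the amino member, 2.36 Å, is longer than that bond at the transition state of the hydrogen member, 2.29 Å. How does this distance go with the barrier in the pair?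

In this pair the lower barrier in electronic energy at B3LYP-D3/TZVP in the gas phase goes with the shorter C4-O9 distance at the transition state.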